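Let me look at the two molecules as drawn. In `C[C:7]1=[CH:2][CH:5]=[CH:6]C1` the five-membered ring carries its methyl group on C7, and C7 is one end of the diene. The other end is C6, which carries no methyl group. C7 and C6 are joined through the ring methylene carbon on one side and through C2 and C5 on the other. In `NC(=O)[CH:8]=[CH2:9]` the amide group sits on C8, and C9 is a methylene end.

Two bonds must form, one from each diene end to an alkene carbon. I see two ways to pair them. C7 can bond to C9 and C6 to C8: those are the meta paths. Or C7 can bond to C8 and C6 to C9: those are the ortho paths. In both pairings C7-C2 drops to a single bond, C5-C6 drops to a single bond, C8-C9 drops to a single bond, and C2-C5 rises to a double bond. Each pairing then splits by name into endo and exo, which gives four paths. I write one down to keep the atoms straight: `C[C:7]1=[CH:2][CH:5]=[CH:6]C1.NC(=O)[CH:8]=[CH2:9]>>C[C@:7]12C[C@H:6]([CH:5]=[CH:2]1)[C@@H:8](C(N)=O)[CH2:9]2`. At each transition state the reacting atoms form a ring of six atoms.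

So my questions are set. How far has each new bond come at each transition state? How high is each barrier? Do the barriers separate by pairing, or by the endo and exo names?

The bond orders are of Wiberg's kind, in the IAO basis, at B3LYP-D3(BJ)/def2-SVP. I take the paths one at a time, starting with exo meta. C7-C9 at the transition state of the exo meta path, 2.13 Å, is shorter than C6-C8, 2.32 Å. On average the two forming bonds stand at 38% of their change in bond order at the transition state of the exo meta path. Now endo ortho. C6-C9 at the transition state of the endo ortho path, 2.08 Å, is shorter than C7-C8, 2.42 Å. On average the two forming bonds stand at 37% of their change in bond order at the transition state of the endo ortho path. Now endo meta. C6-C8 at the transition state of the endo meta path, 2.33 Å, is longer than C7-C9, 2.12 Å. On average the two forming bonds stand at 38% of their change in bond order at the transition state of the endo meta path. Then exo ortho. C6-C9 at the transition state of the exo ortho path, 2.06 Å, is shorter than C7-C8, 2.47 Å. On average the two forming bonds stand at 38% of their change in bond order at the transition state of the exo ortho path.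

Where do these saddle points stand along the way? The transition state is early in all four paths.

Now I need the heights. Barriers are counted from the separated molecules; unless something else is named they are given in electronic energy, in the gas phase, at ωB97M-V/def2-TZVP//B3LYP-D3(BJ)/def2-SVP. The calculation gives a 13.0 kcal/mol barrier in electronic energy above the separated molecules at ωB97M-V/def2-TZVP//B3LYP-D3(BJ)/def2-SVP in the gas phase on the exo meta path. Next comes a 12.2 kcal/mol barrier in electronic energy above the separated molecules at ωB97M-V/def2-TZVP//B3LYP-D3(BJ)/def2-SVP in the gas phase on the endo ortho path. Then I note a 13.3 kcal/mol barrier in electronic energy above the separated molecules at ωB97M-V/def2-TZVP//B3LYP-D3(BJ)/def2-SVP in the gas phase on the endo meta path. I finish the set with a 12.2 kcal/mol barrier in electronic energy above the separated molecules at ωB97M-V/def2-TZVP//B3LYP-D3(BJ)/def2-SVP in the gas phase on the exo ortho path.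

I put the two ortho paths side by side. The barrier in electronic energy above the separated molecules at ωB97M-V/def2-TZVP//B3LYP-D3(BJ)/def2-SVP in the gas phase of the exo ortho path and that of the endo ortho path lie 0.0 kcal/mol apart, which counts as about the same. The exo ortho path and the endo ortho path lie too close to name a winner. Across all four paths I find a range of 1.1 kcal/mol between the lowest and the highest value of the barrier in electronic energy above the separated molecules at ωB97M-V/def2-TZVP//B3LYP-D3(BJ)/def2-SVP in the gas phase in the series. Now the two endo paths. The barrier in electronic energy above the separated molecules at ωB97M-V/def2-TZVP//B3LYP-D3(BJ)/def2-SVP in the gas phase on the endo ortho path, 12.2 kcal/mol, is lower than that on the endo meta path, 13.3 kcal/mol. Now the two exo paths. The barrier in electronic energy above the separated molecules at ωB97M-V/def2-TZVP//B3LYP-D3(BJ)/def2-SVP in the gas phase on the exo ortho path, 12.2 kcal/mol, and that on the exo meta path, 13.0 kcal/mol, are about the same.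

What sets the transition states apart? How evenly are the two new bonds being made? In rising order of the synchronicity at the transition state: the exo ortho path, 0.74, and the endo ortho path, 0.75, about the same; the endo meta path, 0.85, and the exo meta path, 0.87, about the same. Which new bond has come further in the ortho pair? At the transition state of the endo ortho path, C7-C8 is less advanced than C6-C9. C6-C9 is further along than C7-C8 at the transition state of the exo ortho path.

That leaves the products. In rising order of the reaction energy in electronic energy between the separate, relaxed molecules of the two sides at ωB97M-V/def2-TZVP//B3LYP-D3(BJ)/def2-SVP in the gas phase: the exo ortho path, -30.8 kcal/mol, and the exo meta path, -30.6 kcal/mol, and the endo meta path, -29.9 kcal/mol, and the endo ortho path, -29.8 kcal/mol, about the same.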